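Start with what the forecaster had in hand, and what it lacked. It saw the two drawn structures, the list of bonds that change, the method and the medium. It saw no energy, no distance, no bond order. You are in the same seat for a moment, so look at the reactant, `c1ccc([C@@H:7]2C[CH:3]=[CH:1][CH:5]=[CH:6]2)nc1`, and at the product, `c1ccc([C:7]2=[CH:6][CH:5]=[CH:1][CH2:3]C2)nc1`.

What can you read off the drawing? A six-membered carbon ring carries a pyridyl group on C7. C7 also carries H7, and it is joined to C6 on one side and to a methylene group on the other. Two double bonds are drawn in the ring, C6-C5 and C1-C3. In the product the former H7 stands on C3. The bond H7-C7 breaks and the bond H7-C3 forms. C7-C6 rises to a double bond, and so does C5-C1. C6-C5 drops to a single bond, and so does C1-C3. The pyridyl group stays on C7 throughout.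

How did the forecast go from there? The forecaster pictured a hydrogen that would cross from one end of the diene to the other while the double bonds slide over by one position. It reasoned that the ring should keep C7 and C3 close, so that the bridging hydrogen would sit roughly midway between the two carbons. On the barrier, the forecaster argued that partial radical and pi character would develop on C7 as H7 loosens, and that the pyridyl ring would spread it out. It therefore expected a barrier somewhat under that of an unsubstituted ring of this kind. For the two distances, the forecaster expected values usual for a bridging hydrogen, with the forming contact to be slightly the longer. Because both distances should come out close to each other, the forecaster judged that the transition state would be central.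

Now turn to the calculation, and take the geometry ahead of the energy. Where does the hydrogen begin? The optimised path shows H7-C7 measuring 1.11 Å at the reactant end of the path. At the saddle point this bond is stretched, with H7-C7 measuring 1.51 Å at the transition state. On that distance, the forecast of 1.40 Å for H7-C7 is 0.11 Å shorter than the calculated value and counts as a hit. And the other contact? The same structure has H7-C3 measuring 1.55 Å. The forecast of 1.45 Å for H7-C3 is 0.10 Å shorter than the calculated value and counts as a hit. Once the hydrogen has arrived, you find H7-C3 measuring 1.11 Å at the product end of the path.

Does the hydrogen carry charge as it crosses? You need a convention to ask that: bond orders are Wiberg bond orders in the IAO basis and charges are IAO charges. The calculation assigns a charge of 0.12 e on H7 at the reactant end of the path and a charge of 0.12 e on H7 at the transition state.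

How high is the climb? A word on the bookkeeping: barriers are counted from the reactant at its lowest located minimum; unless something else is named they are given in electronic energy with zero-point energy, in the gas phase, at B3LYP-D3(BJ)/def2-SVP. The transfer of H7 costs a 35.2 kcal/mol barrier in electronic energy with zero-point energy above the reactant at its lowest located minimum at B3LYP-D3(BJ)/def2-SVP in the gas phase. Set against this number, the blind forecast of 25.0 kcal/mol for the barrier in electronic energy with zero-point energy above the reactant at its lowest located minimum at B3LYP-D3(BJ)/def2-SVP in the gas phase lies 10.2 kcal/mol under the calculated value. On the far side of the saddle point lies a reaction energy of -5.7 kcal/mol in electronic energy with zero-point energy between the separate, relaxed molecules of the two sides at B3LYP-D3(BJ)/def2-SVP in the gas phase.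

What remains is the look of the transition state, and here the bond orders speak. Around the hydrogen there is an H7-C7 bond order of 0.44 at the transition state and an H7-C3 bond order of 0.41. Along the carbon chain you meet a C7-C6 bond order of 1.31, a C6-C5 bond order of 1.49 and a C5-C1 bond order of 1.41. The chain ends with a C1-C3 bond order of 1.42. In terms of progress, the two forming and breaking bonds have made 49% of their change in bond order on average. As to where that places the saddle point, the blind forecast that the transition state would be central holds: the transition state is central.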